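`CO[B:8](OC)[C@H:7]1[CH:5]=[CH:4][CH:6]=[C:9]1c1cccnc1>>CO[B:8](OC)[C@@:9]1(c2cccnc2)[CH:7]=[CH:5][CH:4]=[CH:6]1`

`CO[B:8](OC)[C@H:7]1[CH:5]=[CH:4][CH:6]=[C:9]1c1ccncc1>>CO[B:8](OC)[C@@:9]1(c2ccncc2)[CH:7]=[CH:5][CH:4]=[CH:6]1`

The two reactions drawn here belong to one class: read from left to right, each is a [1,5]-sigmatropic shift of a boryl group around a cyclopentadiene ring.

What stays the same in both reactions is the migrating group and the ring that carries it. Each reactant is a cyclopentadiene with two substituents on its five-membered ring: a dimethoxyboryl group and a pyridyl group. In the 3-pyridyl member and the 4-pyridyl member alike, boron B8 bears two methoxy groups and stands on C7, a ring carbon that also bears a hydrogen. C7 is bonded to C5 and to C9, and C9 bears the pyridyl group. In the same step, the bond B8-C9 forms and the bond B8-C7 breaks. Within the ring, C7-C5 rises to a double bond and C6-C4 rises to a double bond, while C9-C6 drops to a single bond and C4-C5 drops to a single bond. The one thing changed from member to member is the pyridyl group, through the place of its nitrogen. In the 3-pyridyl member, a single carbon separates that nitrogen from the pyridyl carbon bonded to C9; in the 4-pyridyl member, the nitrogen stands opposite that carbon. The pyridyl group sits directly on C9, an atom that takes on the new bond to boron, and its nitrogen lies further off. Each product is a cyclopentadiene in which C9 bears both the dimethoxyboryl group and the pyridyl group, and C7 bears its hydrogen alone.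

Gaps of 1.0 kcal/mol or less are left uncalled; the kind of energy and the level stay the same throughout: electronic energy, at B3LYP-D3(BJ)/def2-SVP; the two barriers have the same kind of zero: the reactant at its lowest located minimum; each structure is the one optimised in the gas phase, with the solvent model added by a single-point calculation.

For the 3-pyridyl member the barrier in the gas phase is 19.6 kcal/mol, for the 4-pyridyl member it is 21.9 kcal/mol; between the two lies a gap of 2.3 kcal/mol, the 3-pyridyl member being the lower.

In a conductor-like polarizable continuum model of toluene one finds a barrier of 19.5 kcal/mol for the 3-pyridyl member and of 21.5 kcal/mol for the 4-pyridyl member: the two lie 2.0 kcal/mol apart, and the 3-pyridyl member has the lower barrier.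

The change from the gas phase to the conductor-like model of toluene moves the 3-pyridyl member's barrier by -0.1 kcal/mol and the 4-pyridyl member's by -0.4 kcal/mol; the 4-pyridyl member's barrier less the 3-pyridyl member's makes a gap of +2.3 kcal/mol before the change and of +2.0 kcal/mol after, a move of 0.3 kcal/mol.

Taking the counted pairs of the class together, 71 pairs of 53 reactions, the median size of a barrier's move is 0.1 kcal/mol, that of a gap's move 0.1 kcal/mol; 0.4 kcal/mol or less is the move of eight gaps in ten; of the 45 pairs whose gap is called in the gas phase, the order in the conductor-like model of toluene is the same in 42, the reverse in none and too close to call in 3; the count takes in this pair too.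

Turning to a further pair of the class, take the gap in the gas phase as the estimate of the gap in the conductor-like model of toluene, usually to within 0.4 kcal/mol; a single barrier moves no further here than a gap: 0.1 kcal/mol in the median against 0.1 kcal/mol; these numbers leave aside how near the continuum model comes to the truth.

With 0.3 kcal/mol, the move of this pair's gap lies within the allowance of 0.4 kcal/mol; the 3-pyridyl member has the lower barrier in the gas phase and in the conductor-like model of toluene alike: the order holds.

How often such an estimate holds was counted on some computed cases of the class; for further cases it may hold less often.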